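`FC(F)(F)[C:4]1=[C:1](c2ccccc2Cl)[C@@H:3]2CC[C@H:7]1[C:8]2=[O:5]`

Let us start with what sits where in the drawing. We have a carbon ring with one double bond, C1 to C4. C1 carries a chlorophenyl ring and C4 carries a trifluoromethyl group. Next to these stand the bridgeheads C3 and C7, and the carbonyl carbon C8 spans them, with O5 on it. Here is the step we want to think through: `FC(F)(F)[C:4]1=[C:1](c2ccccc2Cl)[C@@H:3]2CC[C@H:7]1[C:8]2=[O:5]>>[O+:5]#[C-:8].FC(F)(F)[C:4]1=[CH:7]CC[CH:3]=[C:1]1c1ccccc1Cl`.

As drawn, from left to right, this step is a cheletropic loss of carbon monoxide from a cyclic ketone to a diene.

Reading the drawing, we see that two bonds break, C3-C8 and C7-C8. C3-C1 and C4-C7 each rise to a double bond, C8-O5 rises to a triple bond, and C1-C4 drops to a single bond.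

How high should the climb be? The forecaster reasoned that the bridging alkene would let the two breaking bonds pass their electrons into a delocalized system at the saddle point. It expected this to keep the barrier below that of a simple cyclic ketone. The forecaster thought the aryl group on C1 would ease the barrier slightly through conjugation, and it thought the trifluoromethyl group on C4 would be mainly a spectator.

And the overall energy change? The forecaster reasoned that opening the bicyclic framework would release energy. It thought the very stable triple bond of carbon monoxide and new conjugation with the chlorophenyl ring would add to that. It expected the bonds given up to hold this gain in check, yet it still guessed a downhill step.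

Now we need a common language for energies: unless something else is named, an energy here is an electronic energy at ωB97M-V/def2-TZVP on geometries from B3LYP-D3(BJ)/def2-SVP in the gas phase, and a barrier is counted from the reactant at its lowest located minimum. For the saddle point the calculation gives a 38.2 kcal/mol barrier in electronic energy above the reactant at its lowest located minimum at ωB97M-V/def2-TZVP//B3LYP-D3(BJ)/def2-SVP in the gas phase. On the height of the climb, the blind forecast of 32.0 kcal/mol for the barrier in electronic energy above the reactant at its lowest located minimum at ωB97M-V/def2-TZVP//B3LYP-D3(BJ)/def2-SVP in the gas phase was 6.2 kcal/mol too low.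

Let us walk through the kinds of energy, one at a time. Adding the zero-point term, we arrive at a 35.5 kcal/mol barrier in electronic energy with zero-point energy above the reactant at its lowest located minimum at ωB97M-V/def2-TZVP//B3LYP-D3(BJ)/def2-SVP in the gas phase. Next on the board goes a 36.0 kcal/mol barrier in enthalpy above the reactant at its lowest located minimum at ωB97M-V/def2-TZVP//B3LYP-D3(BJ)/def2-SVP in the gas phase. Then we write a 34.6 kcal/mol barrier in free energy (harmonic, 1 atm) above the reactant at its lowest located minimum at ωB97M-V/def2-TZVP//B3LYP-D3(BJ)/def2-SVP in the gas phase.

The treatment of low modes after Grimme gives each vibration an entropy between that of a harmonic oscillator and that of a free rotor, the softer the vibration the closer to the rotor, while zero-point energy and enthalpy stay harmonic. With it we have a 35.0 kcal/mol barrier in free energy (low modes after Grimme, 1 atm) above the reactant at its lowest located minimum at ωB97M-V/def2-TZVP//B3LYP-D3(BJ)/def2-SVP in the gas phase.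

Then we change the standard state, and the harmonic treatment gives a 34.6 kcal/mol barrier in free energy (harmonic, 1 M) above the reactant at its lowest located minimum at ωB97M-V/def2-TZVP//B3LYP-D3(BJ)/def2-SVP in the gas phase. The Grimme treatment gives a 35.0 kcal/mol barrier in free energy (low modes after Grimme, 1 M) above the reactant at its lowest located minimum at ωB97M-V/def2-TZVP//B3LYP-D3(BJ)/def2-SVP in the gas phase.

From where do we count? The minimum at the reactant end of the path is a starting point of its own, and from it we find a 37.5 kcal/mol barrier in electronic energy above the minimum at the reactant end of the path at ωB97M-V/def2-TZVP//B3LYP-D3(BJ)/def2-SVP in the gas phase.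

Where does the step lead? We find a reaction energy of 6.0 kcal/mol in electronic energy between the minima at the two ends of the path at ωB97M-V/def2-TZVP//B3LYP-D3(BJ)/def2-SVP in the gas phase. The geometry level has a reaction energy of 8.7 kcal/mol in electronic energy between the minima at the two ends of the path at B3LYP-D3(BJ)/def2-SVP in the gas phase. The separated molecules give a reaction energy of 7.9 kcal/mol in electronic energy between the separate, relaxed molecules of the two sides at ωB97M-V/def2-TZVP//B3LYP-D3(BJ)/def2-SVP in the gas phase. The blind forecast of -15.0 kcal/mol for the reaction energy in electronic energy between the separate, relaxed molecules of the two sides at ωB97M-V/def2-TZVP//B3LYP-D3(BJ)/def2-SVP in the gas phase was 22.9 kcal/mol too low.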